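`COC(OC)[C@@H:3]1[CH:1]=[CH:10][CH2:7][CH:4]=[CH:5]1`

C3 carries a dimethoxymethyl group and the hydrogen H3, and its ring neighbours are C1 and C5. Both neighbours are alkene carbons: C1 is joined by a double bond to C10, and C5 by a double bond to C4. Across the ring from C3 stands C7, a methylene carbon that holds H7 and a second hydrogen with no label. The neighbours of C7 are C10 and C4, the other ends of those same double bonds. H3 and H7 therefore sit on two opposite ring carbons, and neither C3 nor C7 is part of a double bond in the reactant. The dimethoxymethyl group is the only substituent on the ring, and its two methoxy groups are one carbon removed from C3.

Read from left to right, the step is drawn as `COC(OC)[C@@H:3]1[CH:1]=[CH:10][CH2:7][CH:4]=[CH:5]1>>COC(OC)[c:3]1[cH:1][cH:10][cH:7][cH:4][cH:5]1.[H][H]`.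

The step drawn here, read from left to right, is a loss of dihydrogen from a cyclohexa-1,4-diene to an arene.

As drawn, H3-C3 breaks, C7-H7 breaks and H3-H7 forms. The two hydrogens leave as `[H][H]`. The ring that stays behind still has the dimethoxymethyl group on C3, and C7 keeps its unnamed hydrogen. No bond of the methoxy groups stands among those that change. The bond orders are of Wiberg's kind, in the IAO basis. Four ring bonds gain double-bond character on the way to `COC(OC)[c:3]1[cH:1][cH:10][cH:7][cH:4][cH:5]1`, namely C3-C1, C3-C5, C10-C7 and C7-C4, whereas C1-C10 and C4-C5 lose double-bond character.

What should such a step demand of the molecule? The forecaster reasoned that two hydrogens starting well apart must be brought into bonding contact while the ring distorts. It expected the stabilisation of the arene to arrive only late on the path. The forecaster concluded that these two costs would set the height of the barrier. The transition state should be central, with H3-H7 still long there. It expected H3-C3 to change before H3-H7 along the path. The forecaster pictured one continuous motion of all the bonds, and it expected a single stage with no intermediate and no shoulder.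

These expectations can now be carried along the path. Energies are given in electronic energy at B3LYP-D3(BJ)/def2-SVP in the gas phase, unless something else is named, and a barrier is counted from the minimum at the reactant end of the path. The atoms to watch are H3 and H7, each with its distance to its own carbon, and with the distance between the two. Three lengths and three bond orders then describe the molecule at any place on the path.

4% into the stretch of the path in which the bonds change, the electronic energy at B3LYP-D3(BJ)/def2-SVP in the gas phase stands at 23.1 kcal/mol above the minimum at the reactant end of the path; H3-H7 is 1.56 Å long (bond order 0.05), H3-C3 is 1.17 Å long (0.83), C7-H7 is 1.17 Å long (0.85).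

Where on this stretch does the transition state stand? The transition state lies at 34% of the stretch of the path in which the bonds change. The blind forecast that the transition state would be central holds: judged by how far the bond changes have come, the transition state is central.

How high is that saddle point? The calculation arrives at a 45.2 kcal/mol barrier in electronic energy above the minimum at the reactant end of the path at B3LYP-D3(BJ)/def2-SVP in the gas phase. Beside it stands a 48.4 kcal/mol barrier in electronic energy above the minimum at the reactant end of the path at ωB97M-V/def2-TZVP//B3LYP-D3(BJ)/def2-SVP in the gas phase. The blind forecast of 45.0 kcal/mol for the barrier in electronic energy above the minimum at the reactant end of the path at B3LYP-D3(BJ)/def2-SVP in the gas phase came out 0.2 kcal/mol too low, which counts as a hit.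

Do H3-C3 and C7-H7 change one after the other, or in concert? Along the path H3-C3 and C7-H7 change together. Each of the three bonds to hydrogen can also be placed on one common scale: H3-C3 is half changed at 35% of the stretch of the path in which the bonds change, C7-H7 is half changed at 35% of that stretch, and H3-H7 is half changed at 39% of that stretch. On the sequence across the hydrogens, the blind forecast that H3-C3 would change before H3-H7 along the path stays open: the calculation does not settle it. As for the shape of the whole profile, the forecast that the path would run in one stage holds: the path has a single stage.

The same three bonds remain the ones to look at on the far side of the saddle point, where the two hydrogens stand close to each other and away from the ring carbons C3 and C7.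

95% into the stretch of the path in which the bonds change, the electronic energy at B3LYP-D3(BJ)/def2-SVP in the gas phase stands at 20.6 kcal/mol above the minimum at the reactant end of the path; H3-H7 is 0.77 Å long (bond order 0.93), H3-C3 is 2.08 Å long (0.05), C7-H7 is 2.09 Å long (0.05). The point at 95% of that stretch is not the path's end: its energy stands 25.7 kcal/mol above the minimum at the product end of the path. The calculation gives a reaction energy in electronic energy between the minima at the two ends of the path at B3LYP-D3(BJ)/def2-SVP in the gas phase that comes to -5.1 kcal/mol.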